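`CCC[C:8]#[N+:3][S-:1].FC(F)[C:2]#[CH:6]`

Question: what has to happen for the bonds C8-C6 and S1-C2 to be made in `CCC[C:8]#[N+:3][S-:1].FC(F)[C:2]#[CH:6]>>CCC[c:8]1[n:3][s:1][c:2](C(F)F)[cH:6]1`, and how high is the barrier of that step?

As drawn, from left to right, this step is a 1,3-dipolar cycloaddition of a nitrile sulfide to an alkyne.

The nitrile sulfide `CCC[C:8]#[N+:3][S-:1]` is a chain of three heavy reacting atoms, C8, N3 and S1. C8 carries a propyl group and is joined to N3 by a triple bond. N3 bears the formal positive charge. S1 is the terminal atom, has N3 as its one neighbour and bears the formal negative charge. The alkyne `[CH:6]#[C:2]C(F)F` offers the two carbon atoms of its triple bond, C2 and C6. C2 carries a difluoromethyl group, and C6 is the terminal carbon atom with one hydrogen atom on it. The drawn product settles which end is joined to which: the carbon end of the chain, C8, is joined to the hydrogen-bearing C6, and the sulfur end, S1, is joined to C2, the carbon atom with the difluoromethyl group. Two bonds form, C8-C6 and S1-C2, and no bond breaks. C8-N3 and C6-C2 remain bonds between the same atoms, and neither is drawn as a triple bond in the product. The product contains a new five-membered ring of three carbon atoms, one nitrogen atom and one sulfur atom, and it carries no formal charge. In that ring C8 bears the propyl group, C2 the difluoromethyl group and C6 its hydrogen atom.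

Both barriers are electronic energies in the gas phase, counted from the separated molecules, on geometries from B3LYP-D3(BJ)/def2-SVP. This step's barrier is 10.9 kcal/mol at B3LYP/def2-SVP and 4.0 kcal/mol at B3LYP-D3(BJ)/def2-SVP: it moves by -6.9 kcal/mol. Eight of ten of the 322 steps of its class computed alike show a move between -10.0 kcal/mol and -6.3 kcal/mol, with a median of -8.1 kcal/mol: this step lies inside that span. For a next step of this class computed alike: add the class's median to the barrier at B3LYP/def2-SVP and allow for 1.9 kcal/mol: in eight of ten or more of these steps the sum lay that near the barrier at B3LYP-D3(BJ)/def2-SVP. For this step the sum is 2.8 kcal/mol and the barrier at B3LYP-D3(BJ)/def2-SVP 4.0 kcal/mol: 1.2 kcal/mol apart, within the allowance; taken as it is, the barrier at B3LYP/def2-SVP misses that at B3LYP-D3(BJ)/def2-SVP by 6.9 kcal/mol; this step is one of the 322 steps counted.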